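The reactant `Cc1ccc(-[n:5]2[n:7][n:6][c:1](-c3ccccc3)[n:2]2)cc1` is built around a five-membered ring of one carbon atom and four nitrogen atoms. The only carbon of that ring, C1, carries a phenyl group. N5 carries a tolyl group, a benzene ring with a methyl group opposite the point of attachment. The ring atoms N2, N6 and N7 carry no substituent. Going round the ring from C1, the sequence is N6, N7, N5, N2 and back to C1, so N2 stands between the two substituted atoms, and N6 and N7 form the adjacent pair on the other side.

The products are `Cc1ccc([N-:5][N+:2]#[C:1]c2ccccc2)cc1` and `[N:7]#[N:6]`. A comparison of the drawings shows that the ring opens at two places: C1-N6 breaks and N5-N7 breaks. N6 and N7 leave as a molecule of dinitrogen, with N7-N6 drawn as a triple bond. The other fragment is the chain of N5, N2 and C1, with the tolyl group still on N5 and the phenyl group still on C1. It has a formal negative charge on N5 and a formal positive charge on N2, and C1-N2 is drawn as a triple bond. Every pair of atoms bonded in the products is already bonded in the ring, so the step makes no new connection.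

This leaves several questions open. How high is the barrier to the loss of dinitrogen? Where along the path does the transition state lie? Do C1-N6 and N5-N7 break together or one after the other? Does an intermediate stand between the ring and the two products?

What follows is electronic energy at B3LYP-D3(BJ)/def2-SVP in the gas phase wherever nothing else is named, with each barrier counted from the minimum at the reactant end of the path. Charges are IAO charges and bond orders are Wiberg bond orders in the IAO basis.

The place to look on the climb is the pair of ring bonds on either side of N6 and N7. At 51% of the stretch of the path in which the bonds change the electronic energy at B3LYP-D3(BJ)/def2-SVP in the gas phase is 37.3 kcal/mol above the minimum at the reactant end of the path, with C1-N6 at 1.64 Å (bond order 0.74), N5-N7 at 2.16 Å (0.38).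

The next thing to look at is the top of the climb. That summit is a barrier in electronic energy above the minimum at the reactant end of the path at B3LYP-D3(BJ)/def2-SVP in the gas phase that comes to 39.0 kcal/mol. Beside it stands a barrier in electronic energy above the minimum at the reactant end of the path at ωB97M-V/def2-TZVP//B3LYP-D3(BJ)/def2-SVP in the gas phase that comes to 47.7 kcal/mol. As for its place on the path, the transition state comes at 59% of the stretch of the path in which the bonds change, and judged by how far the bond changes have come, the transition state is late.

On the sequence of the two ring openings, along the path N5-N7 changes before C1-N6. N5-N7 is half changed at 28% of the stretch of the path in which the bonds change, and C1-N6 is half changed at 54% of that stretch. Between the ring and the products, the path has a single stage.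

What remains to look at is the departing pair of nitrogen atoms and the open chain beside it. At 100% of the stretch of the path in which the bonds change the electronic energy at B3LYP-D3(BJ)/def2-SVP in the gas phase is 26.5 kcal/mol above the minimum at the reactant end of the path, with C1-N6 at 2.44 Å (bond order 0.07), N5-N7 at 2.55 Å (0.07).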